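The trifluoroacetyl member: `O=C(C(F)(F)F)[C@@H:11]1[CH2:4][C@@H:7]2[CH:8]=[CH:10][C@H:1]1[CH:5]=[CH:9]2>>O=C(C(F)(F)F)[CH:11]=[CH2:4].[cH:7]1[cH:8][cH:10][cH:1][cH:5][cH:9]1`. The dimethoxymethyl member: `COC(OC)[C@@H:11]1[CH2:4][C@@H:7]2[CH:8]=[CH:10][C@H:1]1[CH:5]=[CH:9]2>>COC(OC)[CH:11]=[CH2:4].[cH:7]1[cH:8][cH:10][cH:1][cH:5][cH:9]1`. Each of the two reactions drawn here, read from left to right, is a retro-Diels-Alder loss of an alkene from a bicyclooctadiene to an arene.

Same in both: the skeleton and the bonds that break. Each reactant is a bicyclooctadiene with C1 and C7 as its bridgeheads, and three two-carbon bridges run between them. One bridge is C11-C4, drawn with a single bond; the other two are C8-C10 and C5-C9, each drawn as a double bond. C7 is bonded to C4, C8 and C9, and C1 to C11, C10 and C5. Two bonds break: C7-C4 and C1-C11. No bond forms between atoms that were apart, so the C11-C4 bridge leaves as a unit, and C11-C4 rises to a double bond. The other six carbons, C7, C8, C10, C1, C5 and C9, come away as benzene. The one change between the members is the group on C11, an atom that itself loses a bond in the reaction. C4 is a plain methylene in both. In the trifluoroacetyl member the group is a ketone carbonyl whose carbon carries a trifluoromethyl group; in the dimethoxymethyl member it is a carbon with one hydrogen and two methoxy groups. The group stays on C11, so the second product is an alkene with that group at one end and the methylene end C4 at the other.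

The zero of both barriers is the reactant at its lowest located minimum; both media use one set of geometries, optimised in the gas phase; a gap is called only where it is larger than 1.0 kcal/mol; all barriers here are electronic energies from one level, B3LYP-D3(BJ)/def2-SVP. The barriers in the gas phase are 18.2 kcal/mol for the trifluoroacetyl member and 28.5 kcal/mol for the dimethoxymethyl member; the gap is 10.3 kcal/mol, and the lower barrier is the trifluoroacetyl member's. In a conductor-like polarizable continuum model of acetonitrile one finds a barrier of 16.2 kcal/mol for the trifluoroacetyl member and of 28.2 kcal/mol for the dimethoxymethyl member: the two lie 12.0 kcal/mol apart, and the trifluoroacetyl member has the lower barrier. From the gas phase to the conductor-like model of acetonitrile the trifluoroacetyl member's barrier moves by -2.0 kcal/mol and the dimethoxymethyl member's by -0.3 kcal/mol; taken as the dimethoxymethyl member's barrier less the trifluoroacetyl member's, the gap is +10.3 kcal/mol in the gas phase and +12.0 kcal/mol in the conductor-like model of acetonitrile, a move of 1.7 kcal/mol. Over 130 counted pairs, made of 110 reactions of this class, the sizes of the moves have these medians: 0.6 kcal/mol for a barrier, 0.3 kcal/mol for a gap; for eight of ten gaps the move is 0.8 kcal/mol or less; of the 61 pairs whose gap is called in the gas phase, the order in the conductor-like model of acetonitrile is the same in 59, the reverse in none and too close to call in 2; this pair is among those counted. With a further pair of the class in view, what the gap is in the gas phase serves as the estimate in the conductor-like model of acetonitrile, and eight of ten stay within 0.8 kcal/mol of that; against a gap's 0.3 kcal/mol, a barrier's own median move is 0.6 kcal/mol: twice as much or more; these numbers leave aside how near the continuum model comes to the truth. The gap of this pair moves by 1.7 kcal/mol, which lies beyond the 0.8 kcal/mol that covers eight cases of ten; and the order stands: the lower barrier is the trifluoroacetyl member's in the gas phase and in the conductor-like model of acetonitrile.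

How often such an estimate holds was counted on some computed cases of the class; for further cases it may hold less often.

B3LYP-D3(BJ)/def2-SVP puts the gas-phase barriers too low: on the same geometries ωB97M-V/def2-TZVP gives 26.8 kcal/mol for the trifluoroacetyl member and 35.4 kcal/mol for the dimethoxymethyl member.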